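`CC(=O)[CH:7]=[N+:5]=[N-:6].c1cc(C[C:8]#[CH:9])co1`

The ring of atoms in which the bonds change has five members: C7, N5 and N6 of one partner, C8 and C9 of the other. The reaction as drawn is `CC(=O)[CH:7]=[N+:5]=[N-:6].c1cc(C[C:8]#[CH:9])co1>>CC(=O)[C@H:7]1[N:5]=[N:6][CH:9]=[C:8]1Cc1ccoc1`.

The step drawn here, read from left to right, is a 1,3-dipolar cycloaddition of a diazo compound to an alkyne.

In `CC(=O)[CH:7]=[N+:5]=[N-:6]`, C7 carries one hydrogen and the carbonyl group and is doubly bonded to N5. N5 bears the formal positive charge, and N6, at the tip of the chain, bears the formal negative charge. In `[CH:9]#[C:8]Cc1ccoc1`, C9 is the terminal alkyne carbon with its hydrogen, and C8 carries the methylene group that links it to the furan ring. That ring is drawn alike on both sides of the arrow.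

Two bonds form: C7-C8 joins the diazo carbon to the inner alkyne carbon, and N6-C9 joins the terminal nitrogen to the terminal alkyne carbon. C7-N5 drops to a single bond. C8-C9 is triple in `C#CCc1ccoc1` and double in `CC(=O)[C@H:7]1[N:5]=[N:6][CH:9]=[C:8]1Cc1ccoc1`, where C7 is a stereocentre in the new ring.

For all that comes next, unless something else is named, an energy here is an electronic energy at B3LYP-D3(BJ)/def2-SVP in the gas phase and a barrier is counted from the complex of the two partners. Further, the bond orders are of Wiberg's kind, in the IAO basis. The path runs in one stage.

Where on that path does the transition state lie? 34% of the stretch of the path in which the bonds change lies before the transition state. At the saddle point itself, the atoms to look at are C7, C8, N6 and C9. 34% of the way along the stretch of the path in which the bonds change, the electronic energy at B3LYP-D3(BJ)/def2-SVP in the gas phase lies 21.6 kcal/mol above the complex of the two partners; C7-C8 measures 2.26 Å (bond order 0.29), N6-C9 measures 2.19 Å (0.32). Its shape is s-trans: the non-reacting carbonyl group on C7 has its oxygen on the side of its bond to C7 away from the double bond C7-N5.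

How high does the saddle point stand? The calculation gives a barrier that comes to 21.6 kcal/mol above the complex of the two partners, in electronic energy at B3LYP-D3(BJ)/def2-SVP in the gas phase. Beside it stands a barrier that comes to 24.3 kcal/mol above the complex of the two partners, in electronic energy at ωB97M-V/def2-TZVP//B3LYP-D3(BJ)/def2-SVP in the gas phase.

How far have the two forming bonds come at that point? The two forming bonds have made 29% of their change in bond order at the transition state, on average: by that measure (under 40% early, over 60% late) it is early; where it lies on the way, in per cent of the stretch, is another measure.

What do C7-C8 and N6-C9 measure beyond the saddle point, and where does the energy stand there? 74% of the way along the stretch of the path in which the bonds change, the electronic energy at B3LYP-D3(BJ)/def2-SVP in the gas phase lies 6.6 kcal/mol below the complex of the two partners; C7-C8 measures 1.78 Å (bond order 0.82), N6-C9 measures 1.80 Å (0.82).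

The point at 74% of that stretch is not the path's end: its energy stands 33.4 kcal/mol above the minimum at the product end of the path. The step has a reaction energy that comes to -40.0 kcal/mol between the minima at the two ends of the path, in electronic energy at B3LYP-D3(BJ)/def2-SVP in the gas phase.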